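`COC(=O)O[C:9]1=[CH:4][C@H:2](c2ccccc2)[N:6]=[N:1][CH2:5]1`

A phenyl group sits on C2 and the carbonate oxygen sits on C9 in this ring: `COC(=O)O[C:9]1=[CH:4][C@H:2](c2ccccc2)[N:6]=[N:1][CH2:5]1>>COC(=O)O[C:9](/[CH:4]=[CH:2]\c1ccccc1)=[CH2:5].[N:6]#[N:1]`. C2 is bonded to N6. C5 is a methylene end bonded to N1, and it stands next to C9. C9 and C4 share the carbon-carbon double bond, while N1 and N6 share the nitrogen-nitrogen double bond. The drawn ring has six members.

As drawn, from left to right, this step is a retro-Diels-Alder loss of dinitrogen from a 3,6-dihydropyridazine to a diene.

I do the bookkeeping now and commit to it. Two bonds break: C2-N6 and C5-N1. C2-C4 rises to a double bond, and so does C9-C5. N1-N6 rises to a triple bond. C4-C9 drops to a single bond.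

What height should I picture? The forecaster reasoned that rings of this type should lose dinitrogen under gentle heating. The forecaster expected the phenyl group on C2 to bring the barrier down somewhat. The forecaster reasoned that the strong new triple bond should supply the driving force.

Now I fix my convention. What follows is electronic energy at ωB97M-V/def2-TZVP on geometries from B3LYP-D3(BJ)/def2-SVP in the gas phase wherever nothing else is named, with each barrier counted from the reactant at its lowest located minimum. The climb comes out as a 14.1 kcal/mol barrier in electronic energy above the reactant at its lowest located minimum at ωB97M-V/def2-TZVP//B3LYP-D3(BJ)/def2-SVP in the gas phase. The blind forecast of 28.0 kcal/mol for the barrier in electronic energy above the reactant at its lowest located minimum at ωB97M-V/def2-TZVP//B3LYP-D3(BJ)/def2-SVP in the gas phase lies 13.9 kcal/mol over the calculated value.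

Next I change the kind of energy, one term at a time. Zero-point energy is the vibrational energy that a molecule keeps even at absolute zero. Adding that term gives a 12.0 kcal/mol barrier in electronic energy with zero-point energy above the reactant at its lowest located minimum at ωB97M-V/def2-TZVP//B3LYP-D3(BJ)/def2-SVP in the gas phase. Enthalpy brings a 12.2 kcal/mol barrier in enthalpy above the reactant at its lowest located minimum at ωB97M-V/def2-TZVP//B3LYP-D3(BJ)/def2-SVP in the gas phase. Free energy brings a 12.1 kcal/mol barrier in free energy (harmonic, 1 atm) above the reactant at its lowest located minimum at ωB97M-V/def2-TZVP//B3LYP-D3(BJ)/def2-SVP in the gas phase. The low-mode treatment gives a 12.0 kcal/mol barrier in free energy (low modes after Grimme, 1 atm) above the reactant at its lowest located minimum at ωB97M-V/def2-TZVP//B3LYP-D3(BJ)/def2-SVP in the gas phase. Changing the standard state gives a 12.1 kcal/mol barrier in free energy (harmonic, 1 M) above the reactant at its lowest located minimum at ωB97M-V/def2-TZVP//B3LYP-D3(BJ)/def2-SVP in the gas phase. With both changes I have a 12.0 kcal/mol barrier in free energy (low modes after Grimme, 1 M) above the reactant at its lowest located minimum at ωB97M-V/def2-TZVP//B3LYP-D3(BJ)/def2-SVP in the gas phase. I repeat the move on the optimisation level. Going from electronic energy to free energy (harmonic, 1 atm) at B3LYP-D3(BJ)/def2-SVP in the gas phase lowers the barrier, counted from the reactant at its lowest located minimum, by 2.0 kcal/mol.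

Now I keep the geometries and swap the method. On the geometries optimised at B3LYP-D3(BJ)/def2-SVP, the saddle point's and those of the minima on both sides, the barrier in electronic energy above the reactant at its lowest located minimum in the gas phase comes to 9.9 kcal/mol at B3LYP-D3(BJ)/def2-SVP, 9.0 kcal/mol at B3LYP/6-31G(d), 8.9 kcal/mol at B3LYP-D3(BJ)/6-31G(d), 12.4 kcal/mol at PBE0-D3(BJ)/def2-TZVP and 14.1 kcal/mol at ωB97M-V/def2-TZVP. I compare two of these directly. Set against B3LYP-D3(BJ)/def2-SVP, B3LYP/6-31G(d)//B3LYP-D3(BJ)/def2-SVP moves the barrier, counted from the reactant at its lowest located minimum, by 0.9 kcal/mol, which counts as about the same, both in electronic energy in the gas phase. Set against B3LYP-D3(BJ)/def2-SVP, PBE0-D3(BJ)/def2-TZVP//B3LYP-D3(BJ)/def2-SVP raises the barrier, counted from the reactant at its lowest located minimum, by 2.5 kcal/mol, both in electronic energy in the gas phase.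

Last, I surround the molecule with a medium. Going from the gas phase to a conductor-like polarizable continuum model of toluene at B3LYP-D3(BJ)/def2-SVP, in electronic energy, moves the barrier, counted from the reactant at its lowest located minimum, by 1.0 kcal/mol, which counts as about the same. I try the second model of that solvent. Going from the gas phase to the SMD (solvation model based on density) continuum model of toluene at B3LYP-D3(BJ)/def2-SVP, in electronic energy, raises the barrier, counted from the reactant at its lowest located minimum, by 1.1 kcal/mol. Then I take the other solvent. Going from the gas phase to a conductor-like polarizable continuum model of acetonitrile at B3LYP-D3(BJ)/def2-SVP, in electronic energy, raises the barrier, counted from the reactant at its lowest located minimum, by 1.8 kcal/mol. Its second model comes next. Going from the gas phase to the SMD (solvation model based on density) continuum model of acetonitrile at B3LYP-D3(BJ)/def2-SVP, in electronic energy, raises the barrier, counted from the reactant at its lowest located minimum, by 2.4 kcal/mol.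

Where does the step lead? The optimisation level shows a -34.3 kcal/mol reaction energy in electronic energy between the minima at the two ends of the path at B3LYP-D3(BJ)/def2-SVP in the gas phase. The path ends with a -37.9 kcal/mol reaction energy in electronic energy between the minima at the two ends of the path at ωB97M-V/def2-TZVP//B3LYP-D3(BJ)/def2-SVP in the gas phase. The separated products show a -36.2 kcal/mol reaction energy in electronic energy between the separate, relaxed molecules of the two sides at ωB97M-V/def2-TZVP//B3LYP-D3(BJ)/def2-SVP in the gas phase. The blind forecast of -47.0 kcal/mol for the reaction energy in electronic energy between the separate, relaxed molecules of the two sides at ωB97M-V/def2-TZVP//B3LYP-D3(BJ)/def2-SVP in the gas phase lies 10.8 kcal/mol under the calculated value.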